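`O=C1CC[N+:2](=[CH2:6])[N-:5]1.C1CC([CH:1]=[CH2:3])C1`

The left-hand molecule is a five-membered ring with a carbonyl group and two neighbouring nitrogens. N5 carries the negative charge and is bonded to the carbonyl carbon, while N2 carries the positive charge and holds the methylene end C6 by a double bond. In the alkene partner, C1 bears the cyclobutyl group and C3 is the bare methylene end. The step as drawn is `O=C1CC[N+:2](=[CH2:6])[N-:5]1.C1CC([CH:1]=[CH2:3])C1>>O=C1CC[N:2]2[CH2:6][C@@H:1](C3CCC3)[CH2:3][N:5]12`. C6-C1 and N5-C3 are the new bonds, C6-N2 drops to a single bond, and C1-C3 drops to a single bond. The step drawn here, read from left to right, is a 1,3-dipolar cycloaddition of an azomethine imine to an alkene.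

What should the barrier and the reaction energy look like from these structures alone? The forecaster reasoned that the carbonyl group would lower the reactivity of the ring somewhat. It reasoned that the plain alkene would be a weak match for the ring. The forecaster concluded that this weak match would set the height of the barrier. It reasoned that the step should be strongly exothermic because two pi bonds would give way to two new single bonds. The forecaster argued that the separated charges would cancel as well.

How high is the barrier, then? Energies are given in electronic energy at ωB97M-V/def2-TZVP//B3LYP-D3(BJ)/def2-SVP in the gas phase and a barrier is counted from the separated molecules, unless something else is named. The calculation gives a barrier of 10.3 kcal/mol above the separated molecules, in electronic energy at ωB97M-V/def2-TZVP//B3LYP-D3(BJ)/def2-SVP in the gas phase. The blind forecast of 15.5 kcal/mol for the barrier in electronic energy above the separated molecules at ωB97M-V/def2-TZVP//B3LYP-D3(BJ)/def2-SVP in the gas phase proved 5.2 kcal/mol too high.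

Does the number depend on where the count starts? Another starting point yields a barrier of 16.2 kcal/mol above the complex of the two partners, in electronic energy at ωB97M-V/def2-TZVP//B3LYP-D3(BJ)/def2-SVP in the gas phase. The method used for the geometries separates the two zeros as well. Counted from the complex of the two partners the barrier in electronic energy at B3LYP-D3(BJ)/def2-SVP in the gas phase is 7.7 kcal/mol higher than counted from the separated molecules. One caution: in a basis of this size each partner borrows the other's basis functions once the two are close, which lowers the complex and the transition state by a few kcal/mol against the separated molecules (basis-set superposition).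

What happens when the geometries stay and the method changes? With the saddle point and the minima on both sides kept as optimised at B3LYP-D3(BJ)/def2-SVP, the barrier in electronic energy above the separated molecules in the gas phase comes to 6.0 kcal/mol at B3LYP-D3(BJ)/def2-SVP, 14.4 kcal/mol at B3LYP/6-31G(d), 8.6 kcal/mol at M06-2X/6-311+G(d,p), 9.5 kcal/mol at ωB97X-D/6-311+G(d,p) and 10.3 kcal/mol at ωB97M-V/def2-TZVP. Taking the methods one at a time, in electronic energy in the gas phase, the change from B3LYP-D3(BJ)/def2-SVP to B3LYP/6-31G(d)//B3LYP-D3(BJ)/def2-SVP raises the barrier, counted from the separated molecules, by 8.4 kcal/mol. Next, in electronic energy in the gas phase, the change from B3LYP-D3(BJ)/def2-SVP to M06-2X/6-311+G(d,p)//B3LYP-D3(BJ)/def2-SVP raises the barrier, counted from the separated molecules, by 2.6 kcal/mol. The last of these comparisons runs the same way: in electronic energy in the gas phase, the change from B3LYP-D3(BJ)/def2-SVP to ωB97X-D/6-311+G(d,p)//B3LYP-D3(BJ)/def2-SVP raises the barrier, counted from the separated molecules, by 3.5 kcal/mol.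

What does a surrounding continuum do to the barrier? Going from the gas phase to a conductor-like polarizable continuum model of toluene at B3LYP-D3(BJ)/def2-SVP, in electronic energy, raises the barrier, counted from the separated molecules, by 2.2 kcal/mol, and going from the gas phase to the SMD (solvation model based on density) continuum model of toluene at B3LYP-D3(BJ)/def2-SVP, in electronic energy, raises the barrier, counted from the separated molecules, by 1.7 kcal/mol. Next, going from the gas phase to a conductor-like polarizable continuum model of acetonitrile at B3LYP-D3(BJ)/def2-SVP, in electronic energy, raises the barrier, counted from the separated molecules, by 4.1 kcal/mol, and going from the gas phase to the SMD (solvation model based on density) continuum model of acetonitrile at B3LYP-D3(BJ)/def2-SVP, in electronic energy, raises the barrier, counted from the separated molecules, by 3.4 kcal/mol.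

Where does the step lead? The path ends with a reaction energy that comes to -38.9 kcal/mol between the minima at the two ends of the path, in electronic energy at ωB97M-V/def2-TZVP//B3LYP-D3(BJ)/def2-SVP in the gas phase. The method of the geometries gives a reaction energy that comes to -34.7 kcal/mol between the minima at the two ends of the path, in electronic energy at B3LYP-D3(BJ)/def2-SVP in the gas phase. The separate molecules show a reaction energy that comes to -45.4 kcal/mol between the separate, relaxed molecules of the two sides, in electronic energy at ωB97M-V/def2-TZVP//B3LYP-D3(BJ)/def2-SVP in the gas phase. The blind forecast of -40.0 kcal/mol for the reaction energy in electronic energy between the separate, relaxed molecules of the two sides at ωB97M-V/def2-TZVP//B3LYP-D3(BJ)/def2-SVP in the gas phase proved 5.4 kcal/mol too high.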